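Start with the drawing, `CC/[CH:2]=[N+:4](/C)[O-:5].C/[CH:9]=[CH:3]/OC(F)(F)F>>CC[C@@H:2]1[N:4](C)[O:5][C@H:9](C)[C@H:3]1OC(F)(F)F`, and with what sits on each reacting atom. C2 carries an ethyl group and one hydrogen, and it is double-bonded to N4. N4 carries a methyl group and a formal positive charge, and it is joined to O5, which carries a formal negative charge. In the other partner, C3 and C9 are joined by a double bond. C9 carries a methyl group and one hydrogen. C3 carries one hydrogen and the oxygen of a trifluoromethoxy group.

Now compare the two sides of the arrow. Two bonds form: C2-C3 and O5-C9. C2-N4 drops to a single bond, and C3-C9 drops to a single bond. The drawn product `CC[C@H:2]1[C@H:3](OC(F)(F)F)[C@@H:9](C)[O:5][N:4]1C` holds a five-membered ring of three carbons, one nitrogen and one oxygen. Walking round that ring, C2 with its ethyl group stands between N4 and C3. C3 keeps the trifluoromethoxy group and stands next to C9, which keeps its methyl group and is joined to O5. N4 keeps its methyl group, and neither N4 nor O5 has a formal charge on the product side.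

The step drawn here, read from left to right, is a 1,3-dipolar cycloaddition of a nitrone to an alkene.

For a chemist planning this step, the open matters are the height of the climb and the place of its top. For the numbers, energies are given in electronic energy at B3LYP-D3(BJ)/def2-SVP in the gas phase and a barrier is counted from the complex of the two partners, unless something else is named. Also, by bond order is meant the Wiberg bond order in the IAO basis.

The atoms to watch are C2 and C3, and O5 and C9. 4% of the way along the stretch of the path in which the bonds change, the electronic energy at B3LYP-D3(BJ)/def2-SVP in the gas phase lies 9.9 kcal/mol above the complex of the two partners; C2-C3 measures 2.64 Å (bond order 0.06), O5-C9 measures 2.54 Å (0.07).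

The path has a single stage. The transition state on this path has the exo shape, with the methyl group on C9 as the reference group.

Where does the transition state lie? The transition state comes at 48% of the stretch of the path in which the bonds change.

Is that early or late? Early or late is judged here by the bond orders: on average the two forming bonds have come 38% of their way at the transition state (early under 40%, late over 60%), which makes it early; the place on the way, in per cent of the stretch, is a second measure.

How high is that top? The calculation gives a barrier of 18.9 kcal/mol in electronic energy above the complex of the two partners at B3LYP-D3(BJ)/def2-SVP in the gas phase. Beside it stands a barrier of 20.6 kcal/mol in electronic energy above the complex of the two partners at ωB97M-V/def2-TZVP//B3LYP-D3(BJ)/def2-SVP in the gas phase.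

Now look again at C2-C3 and O5-C9. 75% of the way along the stretch of the path in which the bonds change, the electronic energy at B3LYP-D3(BJ)/def2-SVP in the gas phase lies 7.3 kcal/mol above the complex of the two partners; C2-C3 measures 1.79 Å (bond order 0.79), O5-C9 measures 1.87 Å (0.66).

From the point at 75% of that stretch the energy has 28.4 kcal/mol yet to fall to the minimum at the product end of the path. The step as a whole has a reaction energy that comes to -21.1 kcal/mol in electronic energy between the minima at the two ends of the path at B3LYP-D3(BJ)/def2-SVP in the gas phase.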